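The propanoyl member is drawn as `CCC(=O)c1cccc[c:2]1[O:5][C:8](SC)=[S:1]>>CCC(=O)c1cccc[c:2]1[S:1][C:8](SC)=[O:5]`, the 4-bromophenyl member as `CS[C:8](=[S:1])[O:5][c:2]1ccccc1-c1ccc(Br)cc1>>CS[C:8]([S:1][c:2]1ccccc1-c1ccc(Br)cc1)=[O:5]`.

Taken from left to right as drawn, each of the two reactions is a 1,3 shift of an aryl group from oxygen to sulfur in O-aryl thiono compounds.

The one change between the two structures is a single ring substituent: a propanoyl group in the propanoyl member, a 4-bromophenyl ring in the 4-bromophenyl member. The propanoyl group is joined to the ring of C2 through its carbonyl carbon; the 4-bromophenyl ring is joined to it through a bond between two ring carbons, with the bromine para to that bond. On the left-hand side of each reaction, C2 carries O5, and O5 is joined to C8, which bears S1 as a terminal atom and a methylsulfanyl group. On the right-hand side, C2 carries S1, S1 is joined to C8, and O5 is the terminal atom on C8. C2-S1 forms as a new bond, C2-O5 breaks, O5-C8 rises to a double bond and C8-S1 drops to a single bond. The changed group stands next to C2 on both sides: on the neighbouring ring carbon, adjacent to the carbon that bears O5 on the left-hand side and S1 on the right-hand side. It stands on none of C2, O5, C8 and S1 themselves.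

At neither level is a structure relaxed again: reactants and products stand as optimised at B3LYP-D3(BJ)/def2-SVP; both reaction energies are defined alike: the difference between the reactant and the product, each at its lowest located minimum, with the left-hand side subtracted; the reaction energies compared are electronic ones, for the gas phase; which member has the lower, that is the more negative, reaction energy is said only for differences above 1.0 kcal/mol.

At B3LYP-D3(BJ)/def2-SVP, -10.7 kcal/mol is computed as the reaction energy of the propanoyl member, -12.8 kcal/mol as that of the 4-bromophenyl member: a difference of 2.1 kcal/mol, and the 4-bromophenyl member lies lower.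

For the reaction energy at B3LYP-D3(BJ)/def2-TZVP the calculation returns -13.5 kcal/mol for the propanoyl member and -14.8 kcal/mol for the 4-bromophenyl member: the 4-bromophenyl member is lower in reaction energy by 1.3 kcal/mol.

Subtracting the propanoyl member's reaction energy from the 4-bromophenyl member's gives the energy of a formal exchange: the 4-bromophenyl member's reaction forwards, the propanoyl member's backwards.

On going from B3LYP-D3(BJ)/def2-SVP to B3LYP-D3(BJ)/def2-TZVP the reaction energy of the propanoyl member shifts by -2.8 kcal/mol, the one of the 4-bromophenyl member by -2.0 kcal/mol: the difference goes from -2.1 kcal/mol to -1.3 kcal/mol, a change of 0.8 kcal/mol.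

From 145 reactions of this class 160 pairs were formed and counted: signs aside, the median is 2.4 kcal/mol for a reaction energy's shift and 0.1 kcal/mol for a difference's change, and 0.4 kcal/mol bounds the change in eight pairs out of ten; for the 60 pairs that can be ranked at B3LYP-D3(BJ)/def2-SVP, the ranking at B3LYP-D3(BJ)/def2-TZVP is the same in 51, reversed in none and too close to call in 9; the pairs counted for the class include this pair.

If a pair is a new one of this class, take the difference at B3LYP-D3(BJ)/def2-TZVP to be its value at B3LYP-D3(BJ)/def2-SVP: within 0.4 kcal/mol of that value eight times out of ten; the lower member stays the lower in 51 of 60 pairs that can be ranked; a difference changes by 0.1 kcal/mol in the median, a reaction energy on its own shifts by 2.4 kcal/mol: at least twice as much; whether either level is right in itself, these counts do not say.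

This pair's own difference changes by 0.8 kcal/mol between the two settings, outside the rule's 0.4 kcal/mol; and the 4-bromophenyl member keeps the lower reaction energy from B3LYP-D3(BJ)/def2-SVP to B3LYP-D3(BJ)/def2-TZVP.

How often such an estimate holds was counted on some computed cases of the class; for further cases it may hold less often.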